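`CC(C)(C)[C-:8]([N+:5]#[C:3]C)[C:2](C)=[O:1]`

Start with the groups as drawn: C8 carries a tert-butyl group and an acetyl group, whose carbonyl carbon is C2 and whose oxygen is O1, while C3 carries a methyl group and stands at the end of a triple bond to N5. The step as drawn: `CC(C)(C)[C-:8]([N+:5]#[C:3]C)[C:2](C)=[O:1]>>CC(C)(C)[c:8]1[n:5][c:3](C)[o:1][c:2]1C`. The step drawn here, read from left to right, is a ring closure of a C-acyl nitrile ylide to an oxazole.

The left side is one open-chain molecule with two formal charges: minus on C8, plus on N5. Its reacting atoms lie along a chain of five, O1, C2, C8, N5 and C3, with O1 and C3 as the two ends. The right side is one neutral molecule built on a five-membered ring. The one new bond is C3-O1, which joins the two ends of that chain and closes the ring. No pair of bonded atoms comes apart outright; what is gone is multiple bonding at two places. Written with localised bonds, C2-O1 drops to a single bond, and C3-N5, triple on the left, is a double bond on the right. C8-C2 rises to a double bond. The formal charges on C8 and N5 are gone on the right.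

Energies, geometries and harmonic frequencies alike come from B3LYP-D3(BJ)/def2-SVP, gas phase; both reaction energies are taken between the reactant and the product, each at its lowest located minimum, the reactant side's energy being taken off the product side's; the class is one in which one molecule becomes another; each species counts as an ideal gas at 1 atm, 298.15 K; what is called the entropy term is minus the temperature times the change of entropy: plus where entropy is lost, minus where it is gained. In electronic energy the reaction energy is -40.5 kcal/mol, in free energy -37.3 kcal/mol: this step's correction comes to +3.2 kcal/mol. The entropy term alone comes to +1.7 kcal/mol: as many molecules leave as entered, and what changes is mostly vibration; the rest of the correction, +1.5 kcal/mol, is zero-point energy and thermal enthalpy. Across all classes, over 17,607 computed steps in which one molecule becomes another (none larger than 26 non-hydrogen atoms), the correction has a median of +0.1 kcal/mol, and four in five lie between -1.6 kcal/mol and +3.1 kcal/mol; for a step whose class is not counted, that gives the rule by the count of molecules: the electronic reaction energy as it stands, margin 3.0 kcal/mol. Taken by itself, this class has 54 counted steps with a median correction of +4.0 kcal/mol, and +2.9 kcal/mol to +4.7 kcal/mol holds four in five; this step's own correction lies inside that range. With the class known, add 4.0 kcal/mol to a further step's electronic reaction energy to get the one in free energy, with a margin of 1.1 kcal/mol, and at least four in five of the counted corrections lie that near the median; it is the correction's spread that the margin measures: how accurate the reaction energy is at this level is another matter. Worked on this step, the rule by the count of molecules keeps -40.5 kcal/mol; the calculation has -37.3 kcal/mol; the two lie 3.2 kcal/mol apart, outside the count's margin of 3.0 kcal/mol. The class's rule on this step: -40.5 kcal/mol plus 4.0 kcal/mol gives -36.5 kcal/mol, which lies 0.8 kcal/mol from the computed -37.3 kcal/mol, inside the class's margin of 1.1 kcal/mol; on this step the class's rule is the closer of the two. This step's electronic reaction energy is better taken from ωB97M-V/def2-TZVP, which on the same geometries gives -49.4 kcal/mol.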